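`C[C:8]1=[CH:2][CH:1]=[CH:4]C1.C[CH:3]=[O:9]`

Let us start with what is drawn on the board. The diene is `C[C:8]1=[CH:2][CH:1]=[CH:4]C1`: C8 at one end carries a methyl group, and C4 at the other end carries a hydrogen. The partner is an aldehyde, with C3 and O9 as its carbonyl. Two bonds form, C4-C3 and C8-O9, and the reacting atoms make a ring of six atoms in an endo arrangement. C1-C2 rises to a double bond, while C4-C1 and C2-C8 each drop to a single bond, and C3-O9 drops to a single bond too.

Now the one change. The group on C3 is a methyl group in `C[CH:3]=[O:9]` and a trifluoromethyl group in `[O:9]=[CH:3]C(F)(F)F`. That group sits directly on an atom that gains a bond, and one atom away from O9, which gains the other.

What should that do? The forecaster reasoned that the methyl group would push electron density toward the carbonyl and make the approach of C4 costly. It reasoned that three fluorines would pull density away from C3 and lower the empty orbital there. The forecaster concluded that the trifluoromethyl member would have the lower barrier, and it guessed a figure for the gap. Barriers are counted from the separated molecules; unless something else is named they are given in electronic energy, in the gas phase, at ωB97M-V/def2-TZVP//B3LYP-D3(BJ)/def2-SVP. The blind forecast that the trifluoromethyl member would have the lower barrier holds: the barrier in electronic energy above the separated molecules at ωB97M-V/def2-TZVP//B3LYP-D3(BJ)/def2-SVP in the gas phase for the trifluoromethyl member, 6.8 kcal/mol, is lower than that for the methyl member, 18.3 kcal/mol. The blind forecast of 8.0 kcal/mol for the gap by which the trifluoromethyl member would lie below the other, both barriers taken in electronic energy above the separated molecules at ωB97M-V/def2-TZVP//B3LYP-D3(BJ)/def2-SVP in the gas phase, came out 3.5 kcal/mol too small. Read from one member to the other, the barrier in electronic energy above the separated molecules at ωB97M-V/def2-TZVP//B3LYP-D3(BJ)/def2-SVP in the gas phase of the trifluoromethyl member lies 11.5 kcal/mol below that of the methyl member.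

We go on to the two transition states and take the new bonds one at a time. Bond orders are Wiberg bond orders in the IAO basis, at B3LYP-D3(BJ)/def2-SVP. The changed group sits on C3. The bond to ask about next is C4-C3, the one that C3 gains. The two members are about the same in the C4-C3 distance and the share of its change in bond order that C4-C3 has made, all at the transition state. Across the ring, O9 is the other atom that gains a bond, and its partner is C8, the carbon with the methyl group of the diene. C8-O9 at the transition state of the trifluoromethyl member, 2.21 Å, is longer than that bond at the transition state of the methyl member, 2.09 Å, and the share of its change in bond order that C8-O9 has made at the transition state of the trifluoromethyl member, 27%, is smaller than that at the transition state of the methyl member, 35%.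

How do the two new bonds stand within each member? C4-C3 is further along than C8-O9 at the transition state of the methyl member, and at the transition state of the trifluoromethyl member, C8-O9 is less advanced than C4-C3.

Where does the step end? We look at the two products, each with C3 and C8 tied through O9 and with C1-C2 as the double bond of the ring. For the whole step, the reaction energy in electronic energy between the separate, relaxed molecules of the two sides at ωB97M-V/def2-TZVP//B3LYP-D3(BJ)/def2-SVP in the gas phase for the trifluoromethyl member, -22.4 kcal/mol, is lower than that for the methyl member, -13.0 kcal/mol.

Does the C8-O9 distance at the transition state go along with the barrier in this pair?

In this pair the lower barrier in electronic energy above the separated molecules at ωB97M-V/def2-TZVP//B3LYP-D3(BJ)/def2-SVP in the gas phase goes with the longer C8-O9 distance at the transition state.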